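`CC(C)(C)O[C@H:4]1[CH:5]=[CH:2][CH2:9]1>>CC(C)(C)O/[CH:4]=[CH:5]/[CH:2]=[CH2:9]`

`Fc1c(F)c(F)c([C@@H:4]2[CH:5]=[CH:2][CH2:9]2)c(F)c1F>>Fc1c(F)c(F)c(/[CH:4]=[CH:5]/[CH:2]=[CH2:9])c(F)c1F`

Read from left to right, both reactions drawn here are of one class: each is an electrocyclic ring opening of a cyclobutene.

Unchanged in both: the four ring carbons and how they are labelled. Each reactant is a cyclobutene, a four-membered carbon ring with one double bond and one substituent. Going round the ring, C4 bears the substituent and one hydrogen, C5 and C2 are the two alkene carbons, and C9 is the methylene that closes back onto C4.

Bond changes, told once for both reactions: C4-C9 breaks, and no previously unbonded pair of atoms gets joined. C4-C5 rises to a double bond. C2-C9 rises to a double bond. C5-C2 drops to a single bond.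

Now the one group that changes. In the tert-butoxy member, C4 carries an oxygen, and that oxygen is bonded to a carbon bearing three methyl groups. In the pentafluorophenyl member, C4 is bonded directly to a carbon of a benzene ring, and each of the remaining five ring carbons holds a fluorine. In both members the varied group sits right on C4, an atom at one end of the breaking bond. C9, at the opposite end, holds two hydrogens.

Each product is an open-chain diene running C4, C5, C2, C9, ending in a methylene at C9, with the varied group still on C4 and the C4-C5 double bond drawn trans.

The two barriers have the same kind of zero: the reactant at its lowest located minimum; which barrier is the lower is said only for gaps over 1.0 kcal/mol; electronic energy and the level B3LYP-D3(BJ)/def2-SVP apply to every barrier here; each structure is the one optimised in the gas phase, with the solvent model added by a single-point calculation.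

In the gas phase the barrier is 23.4 kcal/mol for the tert-butoxy member and 28.2 kcal/mol for the pentafluorophenyl member; the tert-butoxy member's is the lower by 4.8 kcal/mol.

In a conductor-like polarizable continuum model of acetonitrile the calculation gives 23.2 kcal/mol for the tert-butoxy member and 28.3 kcal/mol for the pentafluorophenyl member; the gap is 5.1 kcal/mol, and the lower barrier is the tert-butoxy member's.

The change from the gas phase to the conductor-like model of acetonitrile moves the tert-butoxy member's barrier by -0.2 kcal/mol and the pentafluorophenyl member's by +0.1 kcal/mol; the gap, the pentafluorophenyl member's barrier less the tert-butoxy member's, goes from +4.8 kcal/mol to +5.1 kcal/mol: a move of 0.3 kcal/mol.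

Among 177 counted pairs that 120 reactions of the class form, a single barrier moves by a median of 0.2 kcal/mol, the gap of a pair by a median of 0.2 kcal/mol, signs left aside; eight of ten gaps stay within 0.4 kcal/mol; of the 110 pairs whose gap is called in the gas phase, the order in the conductor-like model of acetonitrile is the same in 108, the reverse in none and too close to call in 2; the count takes in this pair too.

If a further pair of this class is in question, the gap in the gas phase carries over to the conductor-like model of acetonitrile as it is, within 0.4 kcal/mol in eight cases of ten; the barriers themselves move no further in this class: 0.2 kcal/mol in the median against 0.2 kcal/mol; these numbers leave aside how near the continuum model comes to the truth.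

Here the gap moves by 0.3 kcal/mol, which is within the allowance of 0.4 kcal/mol; the pair's order holds: the tert-butoxy member has the lower barrier in the gas phase and in the conductor-like model of acetonitrile.

How often such an estimate holds was counted on some computed cases of the class; for further cases it may hold less often.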